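Given `COC(=O)[C@@]1(CO)C[C@@H:3]2[CH:9]=[N:6][C@@:5]1(C)[N:7]=[N:2]2>>COC(=O)[C@@]1(CO)C[CH:3]=[CH:9][N:6]=[C:5]1C.[N:2]#[N:7]`, which bonds are made and broken, and what barrier does the step have? As drawn, from left to right, this step is a retro-Diels-Alder loss of dinitrogen from the bicyclic adduct of an azine and an alkene. C5-N7 and N2-C3 break, and no two atoms that stand apart in the reactant end up bonded to each other. The reactant `COC(=O)[C@@]1(CO)C[C@@H:3]2[CH:9]=[N:6][C@@:5]1(C)[N:7]=[N:2]2` is a bicycle with C3 and C5 as its bridgeheads, and three two-atom bridges run between them. One bridge is N2 and N7, joined by a double bond, with N2 on C3 and N7 on C5. A second is C9 and N6, also joined by a double bond, with C9 on C3 and N6 on C5. The third is a methylene group on C3 and a quaternary carbon on C5, and that quaternary carbon carries a methyl ester group and a hydroxymethyl group. C3 and C9 each bear one hydrogen, and C5 bears a methyl group. N2 and N7 leave as dinitrogen, `[N:2]#[N:7]`, in which N7-N2 is a triple bond. The other product, `COC(=O)[C@@]1(CO)C[CH:3]=[CH:9][N:6]=[C:5]1C`, is a single six-membered ring: C5-N6 rises to a double bond, C3-C9 rises to a double bond, and C9-N6 drops to a single bond. The geometries come from B3LYP-D3(BJ)/def2-SVP; the barriers, electronic energies in the gas phase, count from the reactant at its lowest located minimum. At B3LYP/def2-SVP this step's barrier is 6.2 kcal/mol, at B3LYP-D3(BJ)/def2-SVP 6.8 kcal/mol: a move by +0.6 kcal/mol. Among the 376 steps of its class computed alike the median move is +0.3 kcal/mol; between +0.1 kcal/mol and +0.6 kcal/mol lie eight of ten: this step lies at the upper edge of that span. The class's median move is small, +0.3 kcal/mol, so it is the allowance that counts; for a next step computed alike expect the barrier at B3LYP-D3(BJ)/def2-SVP within 0.3 kcal/mol of its barrier at B3LYP/def2-SVP plus the class's median: it held in eight of ten or more of these steps. This step's own barriers, 6.2 kcal/mol at B3LYP/def2-SVP and 6.8 kcal/mol at B3LYP-D3(BJ)/def2-SVP, differ by 0.6 kcal/mol; the sum with the median, 6.5 kcal/mol, is 0.3 kcal/mol off, within the allowance. This step is one of the 376 steps counted.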